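The groups on and next to the reacting atoms are to be read from the drawing: `FC(F)[C:7]#[N+:6][S-:5].O=C/[CH:8]=[CH:9]/c1ccco1>>O=C[C@@H:8]1[C:7](C(F)F)=[N:6][S:5][C@H:9]1c1ccco1`. As drawn, from left to right, this step is a 1,3-dipolar cycloaddition of a nitrile sulfide to an alkene.

What sits at the reacting atoms of the nitrile sulfide, `FC(F)[C:7]#[N+:6][S-:5]`? C7 carries a difluoromethyl group, a carbon with two fluorines and one hydrogen, and has a triple bond to N6. N6 bears the formal positive charge and is bonded to S5. S5 bears the formal negative charge and has no other neighbour.

What sits at the reacting atoms of the alkene, `O=C/[CH:8]=[CH:9]/c1ccco1`? C8 carries a hydrogen and a formyl group. C9 carries a hydrogen and a furan ring, joined through the ring carbon next to the ring oxygen. The double bond between C8 and C9 is drawn trans.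

Which bonds are new on the product side? C7-C8 forms, and S5-C9 forms. Which bonds are gone? No drawn bond breaks. C8-C9 drops to a single bond. C7-N6, triple in the nitrile sulfide, is drawn double in the product.

What is the product, `O=C[C@@H:8]1[C:7](C(F)F)=[N:6][S:5][C@H:9]1c1ccco1`? It is one neutral molecule built on a five-membered ring of C7, N6, S5, C9 and C8, and the formal charges of the nitrile sulfide are gone. C8 and C9 are stereocentres, each drawn with a defined configuration.

Electronic energies in the gas phase are used throughout; the two levels differ in how the energy is computed, not in the structures: the geometries are those of B3LYP-D3(BJ)/def2-SVP; a reaction energy is the difference between the separate, relaxed molecules of the two sides. From M06-2X/def2-TZVP to ωB97M-V/def2-TZVP this step's reaction energy goes from -46.0 kcal/mol to -52.8 kcal/mol: the reaction energy shifts by -6.8 kcal/mol. In this class, with 792 steps counted, the median shift is -6.0 kcal/mol, with eight of ten between -6.6 kcal/mol and -5.3 kcal/mol; this step is among those counted and lies under that span. As to a further step of the class, take 6.0 kcal/mol off its reaction energy at M06-2X/def2-TZVP to estimate the one at ωB97M-V/def2-TZVP; 0.7 kcal/mol is the margin, as far as that span reaches from the median; what the margin covers is the shift's spread among the counted steps, not the error of either level. This step by the rule: -46.0 kcal/mol less 6.0 kcal/mol comes to -52.0 kcal/mol; the calculation at ωB97M-V/def2-TZVP has -52.8 kcal/mol, a gap of 0.8 kcal/mol, outside the margin.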